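The question is which bonds change between the labelled atoms in `COC(=O)[C:4](C#N)=[N+:5]=[N-:3].C[C:8]#[C:1]Br>>COC(=O)[C@@:4]1(C#N)[N:5]=[N:3][C:8](C)=[C:1]1Br`, and what stands at each of those atoms as drawn. In `COC(=O)[C:4](C#N)=[N+:5]=[N-:3]` the carbon C4 carries an ester group and a cyano group and has no hydrogen. From C4 the diazo unit runs through N5, which bears the formal positive charge, to the terminal N3, which bears the formal negative charge. In `C[C:8]#[C:1]Br` a triple bond joins C8 and C1; C8 carries a methyl group and C1 carries a bromine atom.

The step drawn here, read from left to right, is a 1,3-dipolar cycloaddition of a diazo compound to an alkyne.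

Two bonds form in this step. C4-C1 joins the diazo carbon to the alkyne carbon that bears bromine, and N3-C8 joins the terminal nitrogen to the alkyne carbon that bears the methyl group. C4-N5 drops to a single bond, and C1-C8 drops to a double bond. N5-N3 is drawn as a double bond on both sides of the arrow. Neither the ester group nor the cyano group takes part in any bond change as drawn. At the saddle point the five reacting atoms form a ring, and the ester's carbonyl group lies s-cis to the C4-N5 bond.

The new ring in `COC(=O)[C@@:4]1(C#N)[N:5]=[N:3][C:8](C)=[C:1]1Br` has five members, C4, N5, N3, C8 and C1 in that order around it, and N5 and N3 carry no formal charge there. C4 now bears the ester group, the cyano group, N5 and C1, and is drawn as a stereocentre; C8 keeps its methyl group and C1 its bromine atom.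

On geometries from B3LYP-D3(BJ)/def2-SVP throughout: electronic energies in the gas phase, with barriers from the separated molecules. This step's barrier reads 17.3 kcal/mol at B3LYP-D3(BJ)/def2-SVP and 20.1 kcal/mol at B3LYP-D3(BJ)/def2-TZVP, a move by +2.8 kcal/mol. For that change the class's median is +2.8 kcal/mol over 226 steps computed alike; eight of ten lie between +1.8 kcal/mol and +4.6 kcal/mol; this step lies inside that span. The barrier at B3LYP-D3(BJ)/def2-SVP with the class's median added came within 1.8 kcal/mol of the barrier at B3LYP-D3(BJ)/def2-TZVP in eight of ten or more of these steps: allow for as much on a next step of the class. Held against this step: the sum, 20.1 kcal/mol, lies 0.0 kcal/mol from the barrier at B3LYP-D3(BJ)/def2-TZVP, 20.1 kcal/mol: inside the allowance.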